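Which groups sit on the reacting atoms of this step, `O=[C:6]=[CH:2]F.C1CO[CH:3]=[CH:5]C1>>O=[C:6]1[C@H:2](F)[C@@H:3]2OCCC[C@H:5]12`?

The step drawn here, read from left to right, is a [2+2] cycloaddition of a ketene with an alkene to a cyclobutanone.

What does the ketene carry? In `O=[C:6]=[CH:2]F`, C6 is the central carbon and C2 the terminal one. Fluorine and one hydrogen sit on C2.

What does the alkene carry? The other molecule, `C1CO[CH:3]=[CH:5]C1`, is a dihydropyran, a six-membered ring with one oxygen atom. Its double bond joins C3 and C5. The ring oxygen sits on C3, a methylene group of the ring sits on C5, and each of these two carbons also bears one hydrogen.

Which bonds are new on the product side? C2-C3 forms, and it joins the terminal carbon of the ketene to the carbon bearing the ring oxygen. C6-C5 forms, and it joins the central carbon of the ketene to the other alkene carbon.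

Which double bonds are gone? C2-C6 drops to a single bond. C5-C3 drops to a single bond.

What stands on the right? The product `O=[C:6]1[C@H:2](F)[C@@H:3]2OCCC[C@H:5]12` is one molecule made from the two on the left. It holds a four-membered ring fused to a six-membered ring, and the two rings share two carbons. C6 is the ketone carbon of the product, and C2, C3 and C5 are drawn as stereocentres, each with a defined configuration.

The class is one in which two molecules become one; the two reaction energies told here are taken between the separate, relaxed molecules of the two sides, as the product side's energy less the reactant side's; energies, geometries and harmonic frequencies alike come from B3LYP-D3(BJ)/def2-SVP, gas phase. The electronic reaction energy of this step, -36.4 kcal/mol, becomes -32.5 kcal/mol with zero-point energy: the correction amounts to +3.9 kcal/mol. The correction is a change in zero-point energy, the energy that every vibration keeps even at absolute zero: two molecules end as one, so free motion has turned into further vibrations, and the product side holds more zero-point energy.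

For the 22,029 computed steps of whatever class in which two molecules become one, the largest with 28 non-hydrogen atoms, the median of the corrections is +4.5 kcal/mol and four in five fall between +3.4 kcal/mol and +5.6 kcal/mol; for a step whose class is not counted, that gives: electronic reaction energy plus 4.5 kcal/mol, margin 1.1 kcal/mol. That count is mostly of cycloadditions, though, and a whole class of any kind can lie outside its margin. For the 85 steps counted in this class alone the correction has a median of +4.1 kcal/mol and spans +3.5 kcal/mol to +5.0 kcal/mol in four cases of five; this step lies inside that range. The finer rule puts the reaction energy with zero-point energy of a further step of the class at its electronic reaction energy plus 4.1 kcal/mol, margin 0.9 kcal/mol, as far as that range reaches from the median; what the margin covers is the correction's spread, not the error of a reaction energy.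

Worked on this step, the rule by the count of molecules gives -31.9 kcal/mol; computed: -32.5 kcal/mol; 0.6 kcal/mol apart, inside the count's margin of 1.1 kcal/mol. Worked with the class's median, -36.4 kcal/mol plus 4.1 kcal/mol comes to -32.3 kcal/mol, 0.2 kcal/mol from the computed -32.5 kcal/mol, inside the class's margin of 0.9 kcal/mol; of the two the class's rule lands nearer.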